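Bonds to make and bonds to break, by atom label, come straight from the drawing: `COC[C@@H:9]([CH3:1])[O:8][C:7](SC)=[S:5]>>COC[CH:9]=[CH2:1].CS[C:7](=[O:8])[SH:5]`. The step drawn here, read from left to right, is a Chugaev elimination. H1-S5 has to form, and H1-C1 and C9-O8 have to break. The starting material, `COC[C@@H:9]([CH3:1])[O:8][C:7](=[S:5])SC`, is a xanthate ester of a secondary alcohol. C9 is its stereocentre and carries four different groups: a hydrogen, a methoxymethyl group, the methyl carbon C1 and the oxygen O8. H1 is one of the three hydrogens on C1. O8 links C9 to C7, the thiocarbonyl carbon, and C7 carries three atoms: O8, the doubly bonded sulfur S5, and a second sulfur that bears a methyl group. That second sulfur with its methyl group stays as drawn, and so does the methoxy end of the chain. Walk along the atoms from H1 and the path runs through C1, C9, O8, C7 and S5, which brings you to the sulfur that takes H1 up. C1-C9 rises to a double bond, O8-C7 rises to a double bond, and C7-S5 drops to a single bond. At the transition state the reacting atoms H1, C1, C9, O8, C7 and S5 form a ring of six atoms. One molecule gives two: `[CH2:1]=[CH:9]COC`, allyl methyl ether, with a terminal methylene at C1 and C9 a stereocentre no more, and `CS[C:7](=[O:8])[SH:5]`, with a thiol at S5 and a carbonyl at C7. Neither side of the drawing holds a formal charge. Both barriers count from the reactant at its lowest located minimum, at B3LYP-D3(BJ)/def2-SVP in the gas phase, with geometries and harmonic frequencies of that level; in this class one molecule passes through the saddle point. Vibrations keep half a quantum each even at absolute zero: the zero-point energy; its change on the way to the saddle point goes into the barrier. This reaction's barrier: 39.9 kcal/mol in electronic energy, 35.6 kcal/mol with zero-point energy; the correction is -4.3 kcal/mol. 109 reactions of the class are counted: their median correction is -4.5 kcal/mol, and four of five run from -5.2 kcal/mol to -3.6 kcal/mol. Taking 4.5 kcal/mol off the electronic barrier of each of these reactions gave the one with zero-point energy to within 0.9 kcal/mol in at least four cases in five: the margin to keep. What the median correction gives here, 35.4 kcal/mol, misses the computed 35.6 kcal/mol by 0.2 kcal/mol: inside the margin.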